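I look at what is drawn. One molecule is `Fc1ccc([C:9]#[N+:4][CH2-:8])cc1`. The fluorophenyl ring sits on C9, C9 is joined to N4, and N4 is joined to the methylene end C8. C8 carries two hydrogens and no other group. The other molecule is `C[Se][CH:5]=[CH2:3]`. The methylselanyl group sits on C5. C3 carries two hydrogens and no other group.

So each molecule brings two reacting ends. C9 and C8 must each find a carbon of the double bond. That allows two pairings, and I write both down.

On the substituted carbon at substituted carbon path the reaction is `Fc1ccc([C:9]#[N+:4][CH2-:8])cc1.C[Se][CH:5]=[CH2:3]>>C[Se][C@@H:5]1[C:9](c2ccc(F)cc2)=[N:4][CH2:8][CH2:3]1`. Here C9-C5 forms and C8-C3 forms. On the substituted carbon at unsubstituted carbon path the reaction is `Fc1ccc([C:9]#[N+:4][CH2-:8])cc1.C[Se][CH:5]=[CH2:3]>>C[Se][C@H:5]1[CH2:8][N:4]=[C:9](c2ccc(F)cc2)[CH2:3]1`. Here C9-C3 forms and C8-C5 forms.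

Two bonds form on each path. Each path also turns the double bond between C3 and C5 into a single bond, and the triple bond between C9 and N4 into a double bond. Either product holds a ring of five atoms. In the product of the substituted carbon at substituted carbon path, the two groups sit on neighbouring ring atoms, C5 and C9. In the other product, C3 stands between C5 and C9.

Now I ask which pairing should go with the lower barrier. The forecaster reasoned that C8 would be the electron-rich end and that C9 would be the electron-poor end, which is probably mistaken, as the nucleophilic end of such a nitrile ylide is usually the nitrile carbon, here C9. The forecaster thought that the methylselanyl group would push electron density toward C3. The forecaster judged that C3 would then be the nucleophilic end of the double bond. The forecaster argued that the strongest stabilization would come from joining C9 to C3 and C8 to C5. It reasoned that this pairing should keep the fluorophenyl ring and the methylselanyl group off adjacent atoms. The forecaster expected that the substituted carbon at unsubstituted carbon path would have the lower barrier.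

Now the barriers. The setting, unless another is named: electronic energy, ωB97M-V/def2-TZVP//B3LYP-D3(BJ)/def2-SVP, the gas phase, with a barrier measured from the separated molecules. The blind forecast that the substituted carbon at unsubstituted carbon path would have the lower barrier does not hold: the barrier in electronic energy above the separated molecules at ωB97M-V/def2-TZVP//B3LYP-D3(BJ)/def2-SVP in the gas phase on the substituted carbon at substituted carbon path, 7.9 kcal/mol, and that on the substituted carbon at unsubstituted carbon path, 7.3 kcal/mol, are about the same.

I go to the saddle points next, one path at a time. Bond orders are Wiberg bond orders in the IAO basis, at B3LYP-D3(BJ)/def2-SVP.

I take the path that joins C9 to C5. I read its two distances. C9-C5 at the transition state of the substituted carbon at substituted carbon path, 2.41 Å, is shorter than C8-C3, 2.45 Å. Then I read the progress of each bond. C9-C5 has covered 22% of the way to its product bond order at the transition state of the substituted carbon at substituted carbon path, and C8-C3 has covered 26% of the way to its product bond order. I put the two bonds side by side. At the transition state of the substituted carbon at substituted carbon path, C8-C3 and C9-C5 are about equally far along.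

I turn to the path that joins C9 to C3 and repeat the same steps. C9-C3 at the transition state of the substituted carbon at unsubstituted carbon path, 2.38 Å, is shorter than C8-C5, 2.54 Å. The progress comes next. C9-C3 has covered 26% of the way to its product bond order at the transition state of the substituted carbon at unsubstituted carbon path, and C8-C5 has covered 23% of the way to its product bond order. Again I set the pair side by side. At the transition state of the substituted carbon at unsubstituted carbon path, C9-C3 and C8-C5 are about equally far along.

I place both saddle points on their paths. The transition state is early in both paths.

Back to the gap between the two barriers. The barrier in electronic energy above the separated molecules at ωB97M-V/def2-TZVP//B3LYP-D3(BJ)/def2-SVP in the gas phase of the substituted carbon at unsubstituted carbon path and that of the substituted carbon at substituted carbon path lie 0.6 kcal/mol apart, which counts as about the same. I commit to that reading. The substituted carbon at unsubstituted carbon path and the substituted carbon at substituted carbon path lie too close to name a winner.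

One more pair of barriers remains to be read. The barrier in electronic energy above the separated molecules at B3LYP-D3(BJ)/def2-SVP in the gas phase on the substituted carbon at substituted carbon path, 4.6 kcal/mol, and that on the substituted carbon at unsubstituted carbon path, 4.4 kcal/mol, are about the same.

That leaves the two rings themselves. The reaction energy in electronic energy between the separate, relaxed molecules of the two sides at ωB97M-V/def2-TZVP//B3LYP-D3(BJ)/def2-SVP in the gas phase on the substituted carbon at substituted carbon path, -78.7 kcal/mol, and that on the substituted carbon at unsubstituted carbon path, -78.6 kcal/mol, are about the same.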